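The bonds that have to be made in `COC(=O)[CH:5]=[N+:9]=[N-:4].CC(C)(C)[C:7]#[C:2]C>>COC(=O)[C@H:5]1[N:9]=[N:4][C:7](C(C)(C)C)=[C:2]1C` are C5-C2 and N4-C7. C5 carries the ester group and a hydrogen, and N4 is the end atom of the diazo unit. C7 carries the tert-butyl group, and C2 carries the methyl group. C5-N9 drops to a single bond. C2-C7, a triple bond as drawn, stands as a double bond in the product. The product ring holds five atoms: C5, N9, N4, C7 and C2.

As drawn, from left to right, this step is a 1,3-dipolar cycloaddition of a diazo compound to an alkyne.

What, then, is meant by the barrier of this step? One saddle point lies behind every number here. Its reacting atoms form a ring of five atoms, and the carbonyl group on C5 is s-trans. How high does that saddle point stand? How much does the number move when the structures stay put and only the method for the energy changes? What does a surrounding medium do to it? And where does the path end?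

Height comes first, and it needs a convention. Unless something else is named, barriers are counted from the complex of the two partners and given in electronic energy, in the gas phase, at ωB97M-V/def2-TZVP//B3LYP-D3(BJ)/def2-SVP. The calculation finds a barrier that comes to 26.9 kcal/mol in electronic energy above the complex of the two partners at ωB97M-V/def2-TZVP//B3LYP-D3(BJ)/def2-SVP in the gas phase.

Now the structures stay exactly as they are, and the energy alone is worked out anew. What does each method make of the same three points on the path? The barrier in electronic energy above the complex of the two partners in the gas phase, always with the saddle point and the minima on both sides as optimised at B3LYP-D3(BJ)/def2-SVP, comes to 25.3 kcal/mol at B3LYP-D3(BJ)/def2-SVP, 24.3 kcal/mol at PBE0-D3(BJ)/def2-SVP, 28.4 kcal/mol at ωB97X-D/def2-SVP, 29.6 kcal/mol at ωB97X-D/def2-TZVP and 26.9 kcal/mol at ωB97M-V/def2-TZVP.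

How far does each stand from the method that produced the geometry? Taken in turn, with B3LYP-D3(BJ)/def2-SVP as the reference, PBE0-D3(BJ)/def2-SVP//B3LYP-D3(BJ)/def2-SVP moves the barrier, counted from the complex of the two partners, by no more than 1.0 kcal/mol, in electronic energy in the gas phase: the two values count as about the same. Next, with B3LYP-D3(BJ)/def2-SVP as the reference, ωB97X-D/def2-SVP//B3LYP-D3(BJ)/def2-SVP gives a barrier, counted from the complex of the two partners, that is 3.1 kcal/mol higher, in electronic energy in the gas phase. Then, with B3LYP-D3(BJ)/def2-SVP as the reference, ωB97X-D/def2-TZVP//B3LYP-D3(BJ)/def2-SVP gives a barrier, counted from the complex of the two partners, that is 4.3 kcal/mol higher, in electronic energy in the gas phase.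

The medium remains: two solvents, each treated by two continuum models. For the first solvent, going from the gas phase to a conductor-like polarizable continuum model of acetonitrile at B3LYP-D3(BJ)/def2-SVP, in electronic energy, moves the barrier, counted from the complex of the two partners, by 0.7 kcal/mol: the two values count as about the same. With its second model, going from the gas phase to the SMD (solvation model based on density) continuum model of acetonitrile at B3LYP-D3(BJ)/def2-SVP, in electronic energy, moves the barrier, counted from the complex of the two partners, by 0.4 kcal/mol: the two values count as about the same. For the other solvent, going from the gas phase to a conductor-like polarizable continuum model of toluene at B3LYP-D3(BJ)/def2-SVP, in electronic energy, moves the barrier, counted from the complex of the two partners, by 0.4 kcal/mol: the two values count as about the same. With its second model, going from the gas phase to the SMD (solvation model based on density) continuum model of toluene at B3LYP-D3(BJ)/def2-SVP, in electronic energy, moves the barrier, counted from the complex of the two partners, by 0.0 kcal/mol: the two values count as about the same.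

Where does the step lead once the ring has closed?

The path has a -34.8 kcal/mol reaction energy in electronic energy between the minima at the two ends of the path at B3LYP-D3(BJ)/def2-SVP in the gas phase. It also has a -40.5 kcal/mol reaction energy in electronic energy between the minima at the two ends of the path at ωB97M-V/def2-TZVP//B3LYP-D3(BJ)/def2-SVP in the gas phase.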